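`CC(C)C[C:8](=[O:9])[CH:2]=[C:4]=[O:3].C[CH:10]=[O:7]>>CC(C)C[C:8]1=[CH:2][C:4](=[O:3])[O:7][C@@H:10](C)[O:9]1`

`CC(C)C[C:8](=[O:9])[CH:2]=[C:4]=[O:3].FC(F)(F)[CH:10]=[O:7]>>CC(C)C[C:8]1=[CH:2][C:4](=[O:3])[O:7][C@H:10](C(F)(F)F)[O:9]1`

The pair shown is made of two reactions of a single class: from left to right as drawn, a [4+2] cycloaddition of an alpha-oxoketene with a carbonyl compound to a 1,3-dioxin-4-one each time.

The one change between the two structures is the group on C10: a methyl group in the methyl member, a trifluoromethyl group in the trifluoromethyl member. The left-hand side of each reaction holds two separate molecules. One is the ketene, identical in both members: C4 has a double bond to O3 and a double bond to C2, and C2 is joined to the ketone carbon C8, which holds O9 and an isobutyl chain. The other is an aldehyde, with a double bond between C10 and O7. The right-hand side holds one molecule, with a six-membered ring running through C8, C2, C4, O7, C10 and O9 and back to C8. In both members, two bonds form: O9-C10 and C4-O7. As drawn, no pair of atoms loses its connection; double bonds are what is lost. C8-O9 drops to a single bond, C2-C4 drops to a single bond, and C10-O7 drops to a single bond. C8-C2 rises to a double bond. The changed group sits directly on C10, an atom whose bonds change, on both sides: on the left it is attached to the aldehyde carbon, and on the right to the ring carbon between O7 and O9.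

The level B3LYP-D3(BJ)/def2-SVP and electronic energy are common to the four reaction energies; a reaction energy is, for both members, the difference between the separate, relaxed molecules of the two sides, left-hand side subtracted from right-hand side; the structures of reactants and products were optimised once, in the gas phase, and both media use them; which member has the lower, that is the more negative, reaction energy is said only for differences above 1.0 kcal/mol.

The methyl member has a reaction energy of -34.0 kcal/mol in the gas phase, the trifluoromethyl member one of -36.6 kcal/mol: a difference of 2.6 kcal/mol, and the trifluoromethyl member lies lower.

In a conductor-like polarizable continuum model of toluene, -33.1 kcal/mol is computed as the reaction energy of the methyl member, -35.8 kcal/mol as that of the trifluoromethyl member: the trifluoromethyl member is lower in reaction energy by 2.7 kcal/mol.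

The difference, the trifluoromethyl member's reaction energy less the methyl member's, is what a formal exchange would cost or give: the trifluoromethyl member's reaction forwards together with the methyl member's backwards.

As the medium changes, the methyl member's reaction energy shifts by +0.9 kcal/mol, the trifluoromethyl member's by +0.8 kcal/mol; the difference between the two changes by 0.1 kcal/mol, from -2.6 kcal/mol to -2.7 kcal/mol.

Within the class (824 counted pairs from 468 reactions), one reaction energy shifts by 0.9 kcal/mol and a pair's difference by 0.3 kcal/mol (median sizes); in eight pairs out of ten the difference changes by 0.6 kcal/mol at most; a lower member is named in the gas phase in 551 pairs; in the conductor-like model of toluene that member stays lower in 524, gives way in none, and the call is too close in 27; this pair was itself counted.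

Given a further pair from this class, the difference in the gas phase is kept as the estimate in the conductor-like model of toluene, with 0.6 kcal/mol either way covering eight cases out of ten; the ranking is kept in 524 of 551 ranked pairs; the 0.3 kcal/mol of a difference compares with 0.9 kcal/mol for a reaction energy on its own: at least double; the accuracy of the continuum model is not what these counts test.

This pair: a change of 0.1 kcal/mol in the difference, within the 0.6 kcal/mol that covers eight pairs in ten; the ranking is the same both times: the trifluoromethyl member lies lower in the gas phase and in the conductor-like model of toluene.

How often such an estimate holds was counted on some computed cases of the class; for further cases it may hold less often.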